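`N[C@@:5]12[C@H]3[C@@H:1]4[C@@H]([C@@H:6]41)[C@:4]32N`

The bonds of this step change in a ring of four atoms at the saddle point, C4, C5, C6 and C1, and the reaction as drawn is `N[C@@:5]12[C@H]3[C@@H:1]4[C@@H]([C@@H:6]41)[C@:4]32N>>N[C:5]1=[CH:6][C@@H]2[C@@H:1]3[C@H]1[C@:4]23N`. The steps classed with this one are steps that start from one molecule, taken from two public data sets and computed anew; they share one pattern of bonds with it: a carbon-carbon bond forms, two carbon-carbon bonds break and a carbon-carbon single bond becomes a double bond. In the steps of one class the same bonds change and the same ones share an atom; the members have at most 10 non-hydrogen atoms. The reactant is a prismane: a cage of six carbons, built from two three-membered rings joined by three edges. C4 and C5 are neighbours in one of these rings, and each carries an amino group. C1 and C6 are neighbours in the other, and each carries one hydrogen. The two remaining carbons are unlabelled methine carbons, one in each three-membered ring. C5 and C6 are joined by one of the three edges. C4 and C1 share no bond, yet both are attached to the same two unlabelled carbons. In this step C4-C1 forms across that pair, C4-C5 breaks, C6-C1 breaks, and C5-C6 rises to a double bond. The product is a benzvalene, with two new three-membered rings that share C4-C1, each closed by one unlabelled carbon. The new double bond bridges those two carbons and carries the amino group on C5 and the hydrogen on C6, while C4 keeps its amino group and C1 its hydrogen at the shared bond. Both barriers count from the minimum at the reactant end of the path, at B3LYP-D3(BJ)/def2-SVP in the gas phase, with geometries and harmonic frequencies of that level; in this class one molecule passes through the saddle point. Vibrations keep half a quantum each even at absolute zero: the zero-point energy; its change on the way to the saddle point goes into the barrier. A correction of -2.3 kcal/mol leads from this step's barrier of 36.9 kcal/mol in electronic energy to 34.6 kcal/mol with zero-point energy. -2.8 kcal/mol is the median correction over 406 of the class's steps, and -3.8 kcal/mol to -2.0 kcal/mol holds four in five of them; the step told here lies inside that range. With 2.8 kcal/mol taken off, the electronic barrier met the barrier with zero-point energy within 1.0 kcal/mol in at least four of five counted steps; the same serves for a further step of the class. What the median correction gives here, 34.1 kcal/mol, misses the computed 34.6 kcal/mol by 0.5 kcal/mol: inside the margin.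

How often such an estimate holds was counted on some computed cases of the class; for further cases it may hold less often.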